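On seeing `s1c(Cl)[c:2]([Cl:7])c(=O)n1CCC(OC)=O.Fc1cc[c:8](cc1)[O-:3]>>[c:8]1([O:3][c:2]2c(=O)n(sc2Cl)CCC(=O)OC)ccc(cc1)F.[Cl-:7]`, the forecaster thought that C2 would not be the classic electrophilic position of this ring. In kind, the step is an attack of an anion on an aromatic carbon that bears a halogen. As drawn, the ring of the substrate holds five atoms. C2-O3 forms, C2-Cl7 breaks, and chloride stands among the products.

How much resistance should attack at this carbon meet? The forecaster reasoned that attack at C2 would push negative charge onto the neighbouring sulfur-bound carbon. It argued that this charge would miss direct delocalisation into the carbonyl. The forecaster judged that only the sulfur, the chlorine on that carbon and inductive pull would support it. A real barrier should therefore stand in the way of the addition, and the forecaster thought a nearly free collapse unlikely. The forecaster assumed that the 4-fluorophenoxide would be a fairly stabilised, soft anion. It reasoned that the ion-dipole binding of the two partners would be partly given up as charge moved into the ring.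

What of the bonds at the saddle point? The forecaster expected C2-O3 to remain longer than its final length there. Chloride should be a good leaving group, and the forecaster expected C2-Cl7 to be stretched as well.

Now, what can the calculation say to each of these? A neural network potential named OrbMol v2 supplied both geometries and energies. The scale is gas-phase electronic energy, from the complex of both partners.

How high is the step, then? The calculation gives a barrier that comes to 29.3 kcal/mol. The blind forecast of 15.0 kcal/mol for the barrier proved 14.3 kcal/mol too low. And what is the energy balance between the two sides? This step carries a -11.5 kcal/mol reaction energy between the path's two minima, with the products still together as one complex. Only one starting conformer and arrangement of the partners was followed.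

Next comes the forming bond: where does O3 stand relative to C2? The optimised structures set a C2-O3 distance of 1.36 Å in the path's last minimum beside C2-O3 of length 1.61 Å at the transition state. For that contact, the forecast of 1.95 Å for C2-O3 turned out 0.34 Å too long.

What does a length of that kind mean in terms of bonding? The charges and the Wiberg bond orders were computed with GFN2-xTB. C8 is the carbon of the 4-fluorophenoxide that bears O3. The saddle point carries C2-O3 with a bond order of 0.66 at the saddle point, beside C8-O3 with a bond order of 1.11.

That leaves the bond to chlorine. How much of it remains at the saddle point? The structure there has C2-Cl7 with a bond order of 0.83. And how long is it? The two lengths to compare are a C2-Cl7 distance of 1.71 Å at the start of the path and a C2-Cl7 distance of 1.84 Å in the transition structure. The forecast of 1.95 Å for C2-Cl7 came out 0.11 Å too long. The potential was fitted to ωB97M-V/def2-TZVPD. To agree with DFT on similar steps, the energy of the saddle point was lowered by three tenths of a kcal/mol.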